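How much energy does the step below demand?

Here is the step as drawn: `[O:6]=[C:8](C)[O:9][C@H:1]1[C@@H]2O[C@H](c3ccc(cc3)Cl)OC[C@H]2O[C@@H](c2ccccc2)[C@@H:5]1O>>C[C:8](=[O:9])[OH:6].O[C:5]1[C@H](c2ccccc2)O[C@@H]2CO[C@@H](c3ccc(Cl)cc3)O[C@H]2[CH:1]=1`. The reaction is a loss of acetic acid from an acetate.

The reactant is built on two fused six-membered rings. One ring holds a single oxygen and carries a phenyl group; the other holds two oxygens and carries a chlorophenyl group. The acetate is attached to C1 through O9, and its carbonyl oxygen is O6, double-bonded to C8. C5, the ring neighbour of C1, bears a hydroxyl group and the hydrogen H5. The other ring neighbour of C5 is the carbon with the phenyl group.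

Reading across the arrow, one bond forms: O6-H5. Two bonds break: O9-C1 and C5-H5. C8-O6 drops to a single bond, while C8-O9 and C1-C5 each rise to a double bond. The hydroxyl group stays on C5 in the product, on one carbon of the new ring double bond, and the acetate group leaves as acetic acid.

In what follows, GFN2-xTB gave the Wiberg bond orders. Where does H5 stand between C5 and O6 at the saddle point? How long is O9-C1 there? And how much bonding is left in each of the changing bonds?

In the reactant the computation gives O9-C1 measuring 1.43 Å in the path's first minimum and a C5-H5 distance of 1.09 Å at the start of the path. The saddle point shows lengths of 1.31 Å for O6-H5 and 2.04 Å for O9-C1 and 1.31 Å for C5-H5. The acetic acid among the products has an O6-H5 distance of 0.98 Å at the path's product end.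

Turning to bonding at the saddle point, the three bonds that form or break show a bond order of 0.36 for O6-H5 at the saddle point, a bond order of 0.29 for O9-C1 and a bond order of 0.46 for C5-H5. The two bonds on the acetate carbon and the ring bond show a bond order of 1.39 for C8-O6, a bond order of 1.50 for C8-O9 and a bond order of 1.33 for C1-C5.

Now the cost. For the energies, the measure is gas-phase electronic energy, from the path's first minimum. A neural network potential named OrbMol v2 gave energies and coordinates. The potential mimics ωB97M-V in def2-TZVPD. Each electronic energy includes a correction from a small network trained on similar steps at the potential's target DFT level. The step has a 54.6 kcal/mol barrier. For the step as a whole the calculation yields a reaction energy that comes to 8.2 kcal/mol between the path's two minima, with the products still together as one complex. A single starting conformer underlies the barrier. The electronic energies contain no zero-point energy, while a hydrogen moves in this step.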